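In `N#C[C:2]([C:7]1=[C:6]([CH3:8])CCCC1)=[O:4]>>N#C/[C:2](=[C:7]1\CCCC[C:6]1=[CH2:8])[OH:4]`, one bond has to form, H8-O4, and one has to break, H8-C8. H8 starts on the methyl carbon C8, which stands on the ring carbon C6, and ends on the carbonyl oxygen O4, which stands on C2. C6 and C7 belong to a six-membered ring, and C7 carries C2, which also bears the cyano group. The drawn double bonds shift along that chain: C8-C6 rises to a double bond, C6-C7 drops to a single bond, C7-C2 rises to a double bond and C2-O4 drops to a single bond. The step drawn here, read from left to right, is a [1,5] sigmatropic shift of hydrogen from a methyl group, cis to the carbonyl group, to the oxygen of an enone or enal, giving a dienol.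

The saddle point and the minima on both sides were optimised at B3LYP-D3(BJ)/def2-SVP in gas phase, and every other level named here is a single point on those geometries. How high is the barrier for carrying H8 from C8 to O4? What is the reaction energy? And how far do these two numbers differ from level to level? Unless something else is named, barriers are counted from the reactant at its lowest located minimum and given in electronic energy, in the gas phase, at B3LYP-D3(BJ)/def2-SVP. For the passage of H8 from C8 to O4, the calculation gives a 27.5 kcal/mol barrier in electronic energy above the reactant at its lowest located minimum at B3LYP-D3(BJ)/def2-SVP in the gas phase. For the whole step there is a reaction energy that comes to 8.5 kcal/mol in electronic energy between the reactant and the product, each at its lowest located minimum at B3LYP-D3(BJ)/def2-SVP in the gas phase.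

The first single point pairs the functional of those geometries with a new basis set and assigns the step a 28.4 kcal/mol barrier in electronic energy above the reactant at its lowest located minimum at B3LYP-D3(BJ)/def2-TZVP//B3LYP-D3(BJ)/def2-SVP in the gas phase. That single point also yields a reaction energy that comes to 7.2 kcal/mol in electronic energy between the reactant and the product, each at its lowest located minimum at B3LYP-D3(BJ)/def2-TZVP//B3LYP-D3(BJ)/def2-SVP in the gas phase. Set against B3LYP-D3(BJ)/def2-SVP, B3LYP-D3(BJ)/def2-TZVP//B3LYP-D3(BJ)/def2-SVP moves the barrier, counted from the reactant at its lowest located minimum, by 0.9 kcal/mol: the two values count as about the same; both barriers are in electronic energy in the gas phase.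

The three remaining levels place other functionals on that new basis set. The first of them assigns the step a 30.4 kcal/mol barrier in electronic energy above the reactant at its lowest located minimum at M06-2X/def2-TZVP//B3LYP-D3(BJ)/def2-SVP in the gas phase. Its figure for the whole step is a reaction energy that comes to 5.4 kcal/mol in electronic energy between the reactant and the product, each at its lowest located minimum at M06-2X/def2-TZVP//B3LYP-D3(BJ)/def2-SVP in the gas phase. Set against B3LYP-D3(BJ)/def2-SVP, M06-2X/def2-TZVP//B3LYP-D3(BJ)/def2-SVP raises the barrier, counted from the reactant at its lowest located minimum, by 2.9 kcal/mol; both barriers are in electronic energy in the gas phase.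

The second of the three brings a 31.0 kcal/mol barrier in electronic energy above the reactant at its lowest located minimum at ωB97M-V/def2-TZVP//B3LYP-D3(BJ)/def2-SVP in the gas phase. Beside this barrier stands a reaction energy that comes to 7.3 kcal/mol in electronic energy between the reactant and the product, each at its lowest located minimum at ωB97M-V/def2-TZVP//B3LYP-D3(BJ)/def2-SVP in the gas phase. Set against B3LYP-D3(BJ)/def2-SVP, ωB97M-V/def2-TZVP//B3LYP-D3(BJ)/def2-SVP raises the barrier, counted from the reactant at its lowest located minimum, by 3.5 kcal/mol; both barriers are in electronic energy in the gas phase.

The last of the three brings a 30.8 kcal/mol barrier in electronic energy above the reactant at its lowest located minimum at ωB97X-D/def2-TZVP//B3LYP-D3(BJ)/def2-SVP in the gas phase. For the whole step it yields a reaction energy that comes to 7.9 kcal/mol in electronic energy between the reactant and the product, each at its lowest located minimum at ωB97X-D/def2-TZVP//B3LYP-D3(BJ)/def2-SVP in the gas phase. Set against B3LYP-D3(BJ)/def2-SVP, ωB97X-D/def2-TZVP//B3LYP-D3(BJ)/def2-SVP raises the barrier, counted from the reactant at its lowest located minimum, by 3.3 kcal/mol; both barriers are in electronic energy in the gas phase.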